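Bonds to make in `C/[N+:5]([CH2-:9])=[CH:2]/[C:1](C)=O.FC(F)(F)[C:6]#[CH:4]>>C[N:5]1[CH2:9][CH:4]=[C:6](C(F)(F)F)[C@@H:2]1[C:1](C)=O`: C2-C6 and C9-C4, and nothing is drawn as breaking. The step drawn here, read from left to right, is a 1,3-dipolar cycloaddition of an azomethine ylide to an alkyne.

Note the left side atom by atom. In `[CH2-:9]/[N+:5](C)=[CH:2]\[C:1](C)=O`, N5 carries a methyl group, the methylene end C9 and a double bond to C2. N5 is formally positive and C9 formally negative. C2 has one hydrogen and the acetyl group, attached through C1. The second partner, `[CH:4]#[C:6]C(F)(F)F`, has a triple bond between C6 and C4; C6 bears the trifluoromethyl group and C4 bears a hydrogen. Each end of the three-atom unit C9, N5, C2 meets one alkyne carbon: C2 goes to C6, C9 goes to C4.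

Now the right side. The product `C[C:1](=O)[C@H:2]1[C:6](C(F)(F)F)=[CH:4][CH2:9][N:5]1C` has a five-membered ring. Going round it, the atoms are N5, C9, C4, C6 and C2. C6-C4 is drawn as a double bond there, with the trifluoromethyl group still on C6 and the acetyl group still on C2. N5 keeps its methyl group, C2-N5 has dropped from a double to a single bond, and the formal charges are gone. Nothing on C1 or the carbonyl oxygen is drawn as changing.

For the numbers in these notes, the level is B3LYP-D3(BJ)/def2-SVP in the gas phase, the energies are given in electronic energy and a barrier is counted from the complex of the two partners, unless something else is named. Also, the bond orders are of Wiberg's kind, in the IAO basis.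

Look at C2 and C6, then C9 and C4. 25% of the way along the stretch of the path in which the bonds change, the electronic energy at B3LYP-D3(BJ)/def2-SVP in the gas phase lies 5.2 kcal/mol above the complex of the two partners; C2-C6 measures 2.59 Å (bond order 0.14), C9-C4 measures 2.49 Å (0.18).

Where does the transition state lie? The transition state lies at 31% of the stretch of the path in which the bonds change. Its shape is s-cis: the carbonyl group on C2 has its oxygen on the same side of its bond to C2 as the double bond C2-N5.

How high is that transition state? The calculation gives a 5.5 kcal/mol barrier at B3LYP-D3(BJ)/def2-SVP in the gas phase, in electronic energy, above the complex of the two partners, and next to it stands a 6.8 kcal/mol barrier at ωB97M-V/def2-TZVP//B3LYP-D3(BJ)/def2-SVP in the gas phase, in electronic energy, above the complex of the two partners.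

How far have the bond changes come at that point? Judged by how far the bond changes have come at the transition state, 20% on average (under 40% early, over 60% late), the transition state is early; the per cent of the stretch says where it lies on the way, which is another measure.

Along the path the bonds change in one stage.

Same two pairs of atoms once again, C2 with C6 and C9 with C4. 97% of the way along the stretch of the path in which the bonds change, the electronic energy at B3LYP-D3(BJ)/def2-SVP in the gas phase lies 49.2 kcal/mol below the complex of the two partners; C2-C6 measures 1.65 Å (bond order 0.89), C9-C4 measures 1.55 Å (0.98).

The path goes on beyond the point at 97% of that stretch: the energy there is still 14.0 kcal/mol above the minimum at the product end of the path. The step has a reaction energy of -63.2 kcal/mol at B3LYP-D3(BJ)/def2-SVP in the gas phase, in electronic energy, between the minima at the two ends of the path.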